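`C[C@@H:3](C1OCCO1)[C:8](=O)[CH:6]=[N+:7]=[N-:9]>>C[C@@H:3](C1OCCO1)[CH:6]=[C:8]=O.[N:7]#[N:9]`

`CCC[C@@H:3](C)[C:8](=O)[CH:6]=[N+:7]=[N-:9]>>CCC[C@@H:3](C)[CH:6]=[C:8]=O.[N:7]#[N:9]`

The pair shown is made of two reactions of a single class: from left to right as drawn, a Wolff rearrangement each time.

The single change between the two structures is the group on C3: the 1,3-dioxolan-2-yl member carries there a five-membered ring with two oxygen atoms, bonded to C3 through the carbon between those oxygens, and the propyl member carries an unbranched chain of three carbons. On the left-hand side of each reaction stands one molecule, a diazo ketone: the carbonyl carbon C8 is bonded to C3 and to C6, and C6 bears the diazo unit of N7 and N9, with a positive formal charge on N7 and a negative one on N9. On the right-hand side stand two molecules, a ketene and dinitrogen. In both reactions the bond C3-C6 is new, C8-C6 rises to a double bond and N7-N9 rises to a triple bond. C3-C8 is lost, C6-N7 breaks, and both formal charges are gone. On each side the changed group stands directly on C3, one of the atoms whose bonds change. The neighbour of C3 in the reacting unit is C8 on the left-hand side and C6 on the right-hand side, and the group's attached atom lies two bonds from that neighbour.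

A difference of 1.0 kcal/mol or less is too close to call; above that, the lower reaction energy is the more negative or less positive one; the four numbers rest on the structures optimised at B3LYP-D3(BJ)/def2-SVP, on which the harmonic frequencies are computed at the same level; right-hand side less left-hand side, taken between the separate, relaxed molecules of the two sides: that is either member's reaction energy; the four reaction energies are computed at B3LYP-D3(BJ)/def2-SVP for the gas phase; each free energy is that of ideal gases at 1 atm and 298.15 K; both reactions split one molecule into two; the entropy gained with the new free motion enters only the free energy, with a minus sign.

The 1,3-dioxolan-2-yl member's reaction energy in electronic energy amounts to -23.1 kcal/mol, the propyl member's to -21.5 kcal/mol; the difference comes to 1.6 kcal/mol, and the lower value belongs to the 1,3-dioxolan-2-yl member.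

Taken in free energy, the reaction energy is -35.6 kcal/mol in the 1,3-dioxolan-2-yl member's case and -33.8 kcal/mol in the propyl member's; the two differ by 1.8 kcal/mol, with the 1,3-dioxolan-2-yl member the lower.

The propyl member's reaction energy less the 1,3-dioxolan-2-yl member's equals the energy of an exchange on paper, in which the propyl member's reaction runs forwards and the 1,3-dioxolan-2-yl member's backwards.

The 1,3-dioxolan-2-yl member's reaction energy shifts by -12.5 kcal/mol between electronic energy and free energy; the propyl member's shifts by -12.3 kcal/mol; the difference was +1.6 kcal/mol and becomes +1.8 kcal/mol: a change of 0.2 kcal/mol.

Within the class (135 counted pairs from 108 reactions), this change of the kind of energy shifts a reaction energy by 12.5 kcal/mol and the difference within a pair by 0.4 kcal/mol, median sizes; in eight pairs out of ten the difference changes by at most 0.7 kcal/mol; for the 63 pairs that can be ranked in electronic energy, the ranking in free energy is the same in 48, reversed in none and too close to call in 15; this pair was itself counted.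

On a further pair from this class, the difference in electronic energy is kept as the estimate in free energy, with 0.7 kcal/mol either way covering eight cases out of ten; of the 63 ranked pairs the ranking survives in 48; for a single reaction energy the median shift is 12.5 kcal/mol, two times the difference's 0.4 kcal/mol or more; agreement between the two settings is counted; the accuracy of the harmonic treatment is a separate matter.

In this pair the difference changes by 0.2 kcal/mol, within the rule's 0.7 kcal/mol; in electronic energy as in free energy, the lower reaction energy belongs to the 1,3-dioxolan-2-yl member.

How often such an estimate holds was counted on some computed cases of the class; for further cases it may hold less often.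

On the same geometries the more reliable ωB97M-V/def2-TZVP gives electronic reaction energies of -35.0 kcal/mol for the 1,3-dioxolan-2-yl member and -32.4 kcal/mol for the propyl member.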